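The frontier orbital energies of the two partners open the analysis of the step `Fc1ccccc1[C:1]#[N+:3][CH2-:6].Fc1cc(F)cc([C:7]#[N:8])c1>>Fc1cc(F)cc([C:7]2=[N:8][CH2:6][N:3]=[C:1]2c2ccccc2F)c1`. Partner A is `[CH2-:6][N+:3]#[C:1]c1ccccc1F`, which bears C1, N3 and C6, and partner B is `[N:8]#[C:7]c1cc(F)cc(F)c1`, which bears C7 and N8. The calculation places the HOMO of partner A at -5.5 eV at B3LYP-D3(BJ)/def2-SVP and the LUMO of partner A at -1.7 eV at B3LYP-D3(BJ)/def2-SVP. The corresponding orbitals of partner B are the HOMO of partner B at -7.7 eV at B3LYP-D3(BJ)/def2-SVP and the LUMO of partner B at -2.1 eV at B3LYP-D3(BJ)/def2-SVP. Which pairing of an occupied with an empty orbital has the narrower gap? The gap from the HOMO of partner B to the LUMO of partner A at B3LYP-D3(BJ)/def2-SVP, 6.0 eV, is larger than the gap from the HOMO of partner A to the LUMO of partner B at B3LYP-D3(BJ)/def2-SVP, 3.4 eV.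

The step drawn here, read from left to right, is a 1,3-dipolar cycloaddition of a nitrile ylide to a cyano group. The drawn structures state the task. In partner A, C1 carries a benzene ring with a fluorine atom on the neighbouring ring position, N3 bears a formal positive charge, and C6 is a methylene end with a formal negative charge. In partner B, the cyano group stands on a benzene ring, with fluorine atoms at both positions meta to it. Two bonds form: C1-C7 joins the carbon of partner A to the cyano carbon, and C6-N8 joins the methylene end to the cyano nitrogen. The new ring contains C1, N3, C6, N8 and C7, so it has five members. C7-N8 is drawn triple in partner B and double in the product, and C1-N3 is drawn triple in partner A and double in the product.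

How far apart do the reacting ends stand at the saddle point, and which new bond has come further? The saddle point shows 2.24 Å for C1-C7 and 2.35 Å for C6-N8 at the transition state. The product end of the path has C1-C7 at 1.51 Å at the product end of the path and C6-N8 at 1.44 Å. Bond orders are Wiberg bond orders in the IAO basis and charges are IAO charges, at B3LYP-D3(BJ)/def2-SVP. The same saddle point carries C1-C7 with a bond order of 0.26 at the transition state and C6-N8 with a bond order of 0.23. C1-C7 stands at 25% of its change in bond order, and C6-N8 stands at 22% of its change in bond order. C1-C7 and C6-N8 are about equally far along at the transition state. The bonds within the partners show C7-N8 with a bond order of 2.56 at the transition state and C6-N3 with a bond order of 1.50. This is an early transition state, and the path runs in one stage.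

Which partner gives electrons on the way to this point? Partner A has given up 0.20 e of charge at the transition state, and partner B has taken up 0.20 e of charge at the transition state.

How high is the climb? Unless something else is named, barriers are counted from the complex of the two partners and given in electronic energy, in the gas phase, at ωB97M-V/def2-TZVP//B3LYP-D3(BJ)/def2-SVP. The calculation arrives at a barrier that comes to 15.7 kcal/mol above the complex of the two partners, in electronic energy at ωB97M-V/def2-TZVP//B3LYP-D3(BJ)/def2-SVP in the gas phase. What does it cost to bend each partner into shape? The electronic distortion energy of partner B at B3LYP-D3(BJ)/def2-SVP in the gas phase, 7.8 kcal/mol, is smaller than that of partner A, 14.5 kcal/mol. Opposite these costs stands an electronic interaction energy of -19.4 kcal/mol between the two distorted partners at the transition state at B3LYP-D3(BJ)/def2-SVP in the gas phase. Where does the step end? The path finishes with a -55.3 kcal/mol reaction energy between the minima at the two ends of the path, in electronic energy at ωB97M-V/def2-TZVP//B3LYP-D3(BJ)/def2-SVP in the gas phase.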